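Bonds to make and break, with the labels read off `CC(C)[C:10](=[O:5])[CH:8]=[C:2]=[O:7].C[C:1]#[CH:6]>>CC(C)[c:10]1[o:5][c:1](C)[cH:6][c:2](=[O:7])[cH:8]1`: O5-C1 and C2-C6 are the two new bonds, and every other change is one of bond order. The step drawn here, read from left to right, is a [4+2] cycloaddition of an alpha-oxoketene with an alkyne to a 4H-pyran-4-one.

Note to self, partner by partner. The alpha-oxoketene `CC(C)[C:10](=[O:5])[CH:8]=[C:2]=[O:7]` is an open chain with no ring in it. Its ketone carbon is C10, double-bonded to O5. C10 also carries an isopropyl group, attached through the branching carbon, and is joined to C8. C8 bears one hydrogen and links the ketone carbon C10 to the ketene carbon C2. C2 has two double bonds, one to C8 and one to O7, and carries no hydrogen and no carbon group of its own. So the run O5, C10, C8, C2 is the four-atom piece of the chain that ends up in the new ring, and O7 is the terminal oxygen on C2.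

The alkyne `C[C:1]#[CH:6]` is propyne, a chain of three carbons. C1 is the internal alkyne carbon and carries the methyl group. C6 is the terminal alkyne carbon and carries a hydrogen. The drawn connectivity pairs them up like this: O5 ends up bonded to the methyl-bearing carbon C1, and C2 ends up bonded to the hydrogen-bearing carbon C6.

The product `CC(C)[c:10]1[o:5][c:1](C)[cH:6][c:2](=[O:7])[cH:8]1` has a six-membered ring of one oxygen and five carbons. Going round it: O5, C1, C6, C2, C8, C10, and closed again at O5. Written with localised bonds, C10-C8 rises to a double bond, O5-C10 drops to a single bond, and C8-C2 drops to a single bond. C1-C6 drops from a triple bond to a double bond. O7 stays on C2 as a carbonyl oxygen, drawn double on both sides of the arrow.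

What sits where in the product, for later: the isopropyl group on C10, the methyl group on C1, a hydrogen on C6, a hydrogen on C8, and O7 on C2. O5 is the ring oxygen, flanked by C1 and C10, so each of its two ring neighbours carries an alkyl group.

Energies are electronic, at B3LYP-D3(BJ)/def2-SVP in the gas phase, counted from the complex of the two partners; how far a bond has come means the share made of its change in Wiberg bond order between the path's two ends. The step has a barrier of 18.5 kcal/mol and a reaction energy of -58.5 kcal/mol. At the saddle point O5-C1 measures 2.32 Å (bond order 0.13) and C2-C6 measures 2.02 Å (bond order 0.37). The 102 steps of its class, computed alike, have a median of 24% for how far the two forming bonds have come at the saddle point, and eight of ten lie between 15% and 27%; here it is 23% on the mean: this step lies inside that span. These steps split at their median reaction energy, -58.8 kcal/mol: the more downhill half has its saddle points at a median of 21%, the other half at 26%: in this class the bonds have come less far at the saddle points of the more downhill steps; this step is of the less downhill half. Its class beside two others computed alike, in the order of their median reaction energies; each gives that median and the median of how far the bonds have come at the saddle points: this step's own class, 102 steps: -58.8 kcal/mol, 24%; 195 steps of the kind a rearrangement of an isocyanide to a nitrile: -19.3 kcal/mol, 61%; 181 steps of the kind a retro-Diels-Alder loss of an alkyne from a 7-oxanorbornadiene to a furan: +11.1 kcal/mol, 60%. Of every 100 steps of this step's class 0 have the bond in O5-C1's place further along at the saddle point, 81 the one in C2-C6's place, and in 19 the two are level or no call can be made; in this step C2-C6 is the further along. On a next step of this step's class allow for 9 points to either side of the class's median: eight of ten or more of its steps lie within that; less far the more downhill that next step is.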